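Two substituents frame this case, and each sits directly on a reacting atom. One partner, `Clc1ccc([C:1]#[N+:4][S-:8])cc1`, is a nitrile sulfide: a chain of C1, N4 and S8, drawn with a triple bond between C1 and N4, a formal positive charge on N4 and a formal negative charge on S8. C1 carries a para-chlorophenyl ring, with the chlorine opposite the point of attachment, and S8 is the unsubstituted terminus. The other partner, `CC(=O)O[CH:5]=[CH2:3]`, is vinyl acetate: C5 carries one hydrogen and the ester oxygen of the acetate group, while C3 is a bare methylene end. The chain offers an aryl-bearing carbon at one end and a sulfur at the other, and the alkene offers an oxygen-bearing carbon and a methylene carbon.

The reaction as drawn pairs them in one particular orientation: `Clc1ccc([C:1]#[N+:4][S-:8])cc1.CC(=O)O[CH:5]=[CH2:3]>>CC(=O)O[C@@H:5]1[S:8][N:4]=[C:1](c2ccc(Cl)cc2)[CH2:3]1`. Two bonds form. C1-C3 joins the aryl-bearing carbon to the methylene end, and S8-C5 joins the sulfur to the carbon that holds the ester oxygen. This orientation places the sulfur and the acetate group on the same carbon of the product, `CC(=O)O[C@@H:5]1[S:8][N:4]=[C:1](c2ccc(Cl)cc2)[CH2:3]1`, and places the aryl group on the carbon of the carbon-nitrogen double bond. That product contains a five-membered ring, read around as C5, S8, N4, C1 and C3. C3 is now a ring methylene between C1 and C5. The nitrogen-sulfur bond is drawn single on both sides of the arrow, so N4 and S8 stay joined, and the formal charges of the chain are gone from the drawing. C5 now bears four different groups and is drawn as a stereocentre of one configuration. The acetate group and the chlorinated ring come through with their own bonds unchanged.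

How high is the barrier on the way to this ring? No structure was relaxed in a solvent: each number there rests on single points at the gas-phase geometries and is set against the gas phase; energies are electronic, at B3LYP-D3(BJ)/def2-SVP, the barrier counted from the complex of the two partners; 0.5 kcal/mol or less counts as about the same. The calculation gives this step a barrier of 11.8 kcal/mol in the gas phase. Acetonitrile raises the barrier by 1.1 kcal/mol in the conductor-like model and raises it by 0.5 kcal/mol in SMD: the second counts as about the same as in the gas phase. Toluene raises the barrier by 0.6 kcal/mol in the conductor-like model and lowers it by 0.1 kcal/mol in SMD: the second counts as about the same as in the gas phase. Between the two solvents in the conductor-like model the barrier differs by 0.5 kcal/mol, which counts as about the same. The charges are IAO charges. The labelled atoms are, as drawn, C1, N4 and S8 of the nitrile sulfide and C3 and C5 of the vinyl group: C1-C3 and S8-C5 form, C3-C5 drops to a single bond, and C1-N4 drops from a triple to a double bond. Signs aside, the labelled atoms bear about as much charge at the transition state as at the reactant end of the path. In every 100 steps computed alike whose labelled atoms bear about as much charge, signs aside, at the transition state, acetonitrile in the conductor-like model lowers the barrier in 46, raises it in 18 and leaves it about the same in 36: this step belongs to the 18 with the higher barrier; in SMD acetonitrile leaves this step's barrier about the same.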